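`C[N+:8](=[CH2:7])[N-:4]C(=O)C(F)(F)F.N#CC[C:3]#[CH:9]>>C[N:8]1[CH2:7][C:3](CC#N)=[CH:9][N:4]1C(=O)C(F)(F)F`

`C[N+:8](=[CH2:7])[N-:4]C(=O)C(F)(F)F.Clc1cccc([C:3]#[CH:9])c1>>C[N:8]1[CH2:7][C:3](c2cccc(Cl)c2)=[CH:9][N:4]1C(=O)C(F)(F)F`

The two reactions drawn here belong to one class: read from left to right, each is a 1,3-dipolar cycloaddition of an azomethine imine to an alkyne.

The same azomethine imine takes part in both reactions, and in each it meets a terminal alkyne at the same two labelled carbons. Its three-atom chain runs from C7, a methylene carbon double-bonded to N8, through N8, which carries a methyl group and the formal positive charge, to N4, which carries the formal negative charge and a trifluoroacetyl group. In each alkyne, C9 bears a hydrogen and C3 bears the substituent. Two bonds form, C7-C3 and N4-C9, and none breaks. C7-N8 drops to a single bond, and the C3-C9 triple bond is a double bond in the product. The one group that is changed stands on C3, an atom that takes up a new bond. In the cyanomethyl member, C3 bears a methylene carbon that carries a cyano group. In the 3-chlorophenyl member, C3 bears a benzene ring through one ring carbon, with the chlorine meta to that carbon. Each product is a five-membered ring of N8, C7, C3, C9 and N4, with the two nitrogens bonded to each other and no formal charges.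

Gaps of 1.0 kcal/mol or less are left uncalled; the two barriers have the same kind of zero: the separated molecules; both kinds of energy are computed on one set of geometries, optimised at B3LYP-D3(BJ)/def2-SVP, with the harmonic frequencies from there; every barrier below is computed at B3LYP-D3(BJ)/def2-SVP in the gas phase; the zero-point-corrected energy is the electronic energy plus the zero-point energy of the harmonic vibrations.

The cyanomethyl member's barrier stands at 5.4 kcal/mol and the 3-chlorophenyl member's at 7.2 kcal/mol in electronic energy: the two lie 1.8 kcal/mol apart, and the cyanomethyl member has the lower barrier.

In the zero-point-corrected energy the barrier is 6.4 kcal/mol for the cyanomethyl member and 7.9 kcal/mol for the 3-chlorophenyl member: the cyanomethyl member has the lower barrier, by 1.5 kcal/mol.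

The barriers move by +1.0 kcal/mol for the cyanomethyl member and by +0.7 kcal/mol for the 3-chlorophenyl member between electronic energy and the zero-point-corrected energy; the gap between the two, counted as the 3-chlorophenyl member's barrier less the cyanomethyl member's, changes from +1.8 kcal/mol to +1.5 kcal/mol, by 0.3 kcal/mol.

With 99 pairs of 121 reactions of this class counted, a barrier's move has a median size of 1.0 kcal/mol, a gap's move one of 0.2 kcal/mol, and eight of ten gaps move by no more than 0.3 kcal/mol; of the 71 pairs whose gap is called in electronic energy, the order in the zero-point-corrected energy is the same in 70, the reverse in none and too close to call in 1; this pair is among those counted.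

With a further pair of the class in view, the gap in electronic energy carries over to the zero-point-corrected energy as it is, within 0.3 kcal/mol in eight cases of ten; the barriers themselves move at least twice as far: 1.0 kcal/mol in the median against 0.2 kcal/mol; none of these numbers says how accurate the harmonic treatment is.

This pair's gap moves by 0.3 kcal/mol, within the allowance of 0.3 kcal/mol; the pair's order holds: the cyanomethyl member has the lower barrier in electronic energy and in the zero-point-corrected energy.

How often such an estimate holds was counted on some computed cases of the class; for further cases it may hold less often.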